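In `CC(C)(C)c1cc[c:1]([N+:9]#[C-:4])cc1>>CC(C)(C)c1cc[c:1]([C:4]#[N:9])cc1`, the benzene ring carries two groups para to each other: a tert-butyl group and, on C1, an isocyano group bound through its nitrogen N9. The terminal carbon C4 is bonded to N9 alone, and as drawn N9 bears a formal positive charge and C4 a formal negative one. On the product side C1 holds C4, and N9 is the terminal atom. As drawn, from left to right, this step is a rearrangement of an isocyanide to a nitrile. The C1-C4 bond forms and the C1-N9 bond breaks, while the tert-butyl group takes part in neither change.

The forecaster pictured one concerted step in which C1 bridges N9 and C4. It expected that bridged arrangement to set the height of the barrier. The aryl ring should ease the bridging by donating into the electron-deficient carbon framework. The para tert-butyl group should help slightly by stabilising partial positive character on C1. The forecaster expected the nitrile to lie well below the isocyanide. It reasoned that the isocyanide places formal charges on nitrogen and on a formally divalent carbon. It judged the nitrile to be a charge-neutral group with a stronger bonding pattern. The remote tert-butyl group should change that energy only marginally.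

Barriers are counted from the reactant at its lowest located minimum; unless something else is named they are given in electronic energy, in the gas phase, at ωB97M-V/def2-TZVP//B3LYP-D3(BJ)/def2-SVP. For the saddle point that joins the two sides, the calculation arrives at a 37.1 kcal/mol barrier in electronic energy above the reactant at its lowest located minimum at ωB97M-V/def2-TZVP//B3LYP-D3(BJ)/def2-SVP in the gas phase. The blind forecast of 37.0 kcal/mol for the barrier in electronic energy above the reactant at its lowest located minimum at ωB97M-V/def2-TZVP//B3LYP-D3(BJ)/def2-SVP in the gas phase came out 0.1 kcal/mol too low, which counts as a hit. A second starting point is the minimum at the reactant end of the path, and the count from there yields a 37.1 kcal/mol barrier in electronic energy above the minimum at the reactant end of the path at ωB97M-V/def2-TZVP//B3LYP-D3(BJ)/def2-SVP in the gas phase.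

The level of theory is the next thing to vary. On the geometries optimised at B3LYP-D3(BJ)/def2-SVP, the saddle point's and those of the minima on both sides, the barrier in electronic energy above the reactant at its lowest located minimum in the gas phase comes to 42.0 kcal/mol at B3LYP-D3(BJ)/def2-SVP, 38.4 kcal/mol at M06-2X/6-31G(d), 37.8 kcal/mol at PBE0-D3(BJ)/def2-TZVP, 38.8 kcal/mol at ωB97X-D/def2-TZVP and 37.1 kcal/mol at ωB97M-V/def2-TZVP. Each of three levels can also be set against the level of the geometry. For the first comparison, in electronic energy in the gas phase, the change from B3LYP-D3(BJ)/def2-SVP to M06-2X/6-31G(d)//B3LYP-D3(BJ)/def2-SVP lowers the barrier, counted from the reactant at its lowest located minimum, by 3.6 kcal/mol. For the second, in electronic energy in the gas phase, the change from B3LYP-D3(BJ)/def2-SVP to PBE0-D3(BJ)/def2-TZVP//B3LYP-D3(BJ)/def2-SVP lowers the barrier, counted from the reactant at its lowest located minimum, by 4.2 kcal/mol. For the third, in electronic energy in the gas phase, the change from B3LYP-D3(BJ)/def2-SVP to ωB97X-D/def2-TZVP//B3LYP-D3(BJ)/def2-SVP lowers the barrier, counted from the reactant at its lowest located minimum, by 3.2 kcal/mol.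

The other end of the step brings a reaction energy of -20.0 kcal/mol in electronic energy between the separate, relaxed molecules of the two sides at ωB97M-V/def2-TZVP//B3LYP-D3(BJ)/def2-SVP in the gas phase. As for this energy of the two sides, the blind forecast of -21.0 kcal/mol for the reaction energy in electronic energy between the separate, relaxed molecules of the two sides at ωB97M-V/def2-TZVP//B3LYP-D3(BJ)/def2-SVP in the gas phase came out 1.0 kcal/mol too low, which counts as a hit.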